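Both reactions start from the same three-atom unit, `[CH:7]#[N+:1][CH2-:5]`, whose two ends are C5 and C7, with N1 between them. With the dimethoxymethyl alkene the reaction is drawn as `[CH:7]#[N+:1][CH2-:5].COC(OC)[CH:9]=[C:6](C)C>>COC(OC)[C@@H:9]1[CH2:5][N:1]=[CH:7][C:6]1(C)C`. In that alkene, `COC(OC)[CH:9]=[C:6](C)C`, C6 bears two methyl groups and C9 bears a hydrogen and the dimethoxymethyl group. The second alkene, `C[C:6](C)=[CH:9]C(F)(F)F`, has the same two methyl groups on C6 and a trifluoromethyl group in that place on C9. In each reaction C7-C6 and C5-C9 form, C6-C9 drops to a single bond, and N1-C7 drops from a triple to a double bond. The product `COC(OC)[C@@H:9]1[CH2:5][N:1]=[CH:7][C:6]1(C)C` holds a five-membered ring, and `C[C:6]1(C)[CH:7]=[N:1][CH2:5][C@@H:9]1C(F)(F)F` holds one of the same size. The one change stands directly on C9, an atom that gains a bond, and C9 is joined to C6, the atom that gains the other.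

The forecaster reasoned that the reaction would run by donation from the filled orbital of the dipole into the empty orbital of the alkene. It expected the trifluoromethyl group to pull density out of the double bond and to make C9 a better acceptor for C5. The forecaster judged that the dimethoxymethyl group would leave the alkene close to an ordinary alkyl-substituted one. The forecaster concluded that the trifluoromethyl member would have the lower barrier, and it guessed a size for the gap as well.

For the energies, here the level is ωB97M-V/def2-TZVP//B3LYP-D3(BJ)/def2-SVP in the gas phase, energies are told in electronic energy and a barrier is measured from the separated molecules, save where something else is named. The blind forecast that the trifluoromethyl member would have the lower barrier holds: the barrier in electronic energy above the separated molecules at ωB97M-V/def2-TZVP//B3LYP-D3(BJ)/def2-SVP in the gas phase for the trifluoromethyl member, 5.8 kcal/mol, is lower than that for the dimethoxymethyl member, 7.6 kcal/mol. On the size of the difference, the blind forecast of 2.5 kcal/mol for the gap by which the trifluoromethyl member would lie below the other, both barriers taken in electronic energy above the separated molecules at ωB97M-V/def2-TZVP//B3LYP-D3(BJ)/def2-SVP in the gas phase, came out 0.7 kcal/mol too large, which counts as a hit. Set side by side, the barrier in electronic energy above the separated molecules at ωB97M-V/def2-TZVP//B3LYP-D3(BJ)/def2-SVP in the gas phase of the dimethoxymethyl member lies 1.8 kcal/mol above that of the trifluoromethyl member.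

Now to the transition states of the two members. For what is said of them, the charges are IAO charges and the bond orders are of Wiberg's kind, in the IAO basis, at B3LYP-D3(BJ)/def2-SVP. The transition state is early in both members.

The changed group stands on C9, and the first atom to ask about is C9 itself. What charge does it carry? In the calculation, the charge on C9 at the transition state of the dimethoxymethyl member, -0.21 e, is more positive than that at the transition state of the trifluoromethyl member, -0.28 e. Next comes the atom that meets C6, with -0.13 e on C7 at the transition state of the dimethoxymethyl member and -0.11 e on C7 at the transition state of the trifluoromethyl member. For the remaining measures, the two members are about the same in the mean share of their change in bond order that the two forming bonds have made, the charge on C5 and the charge on C6, all at the transition state.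

How evenly do the two new bonds change? C7-C6 and C5-C9 are about equally far along at the transition state of the dimethoxymethyl member. Across the pair, the synchronicity at the transition state of the trifluoromethyl member, 0.89, is smaller than that at the transition state of the dimethoxymethyl member, 0.99.

What remains is where the step ends. At the product side, the reaction energy in electronic energy between the separate, relaxed molecules of the two sides at ωB97M-V/def2-TZVP//B3LYP-D3(BJ)/def2-SVP in the gas phase for the trifluoromethyl member, -76.1 kcal/mol, and that for the dimethoxymethyl member, -76.8 kcal/mol, are about the same. Finally, the barrier in electronic energy above the separated molecules at B3LYP-D3(BJ)/def2-SVP in the gas phase for the trifluoromethyl member, 2.6 kcal/mol, is lower than that for the dimethoxymethyl member, 5.2 kcal/mol.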